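The bonds to be made and broken are read from the labels of the reaction `CC(N)(C#N)[CH2:8][CH2:5][OH:6]>>[H]/[O+:6]=[C-:5]\[H].CC(N)(C#N)[CH3:8]`: C8-H5 on the making side, C5-H5 and C5-C8 on the breaking side, with C5-O6 as the fourth bond in play. In this step, as in every member of its class, a carbon-hydrogen bond forms, a carbon-carbon bond breaks, a carbon-hydrogen bond breaks and a carbon-oxygen single bond becomes a double bond; the members are steps that start from one molecule, all from two public data sets and recomputed here. Membership goes by the changing bonds and by which of them share an atom, not by what else the molecule bears; the largest member has 10 non-hydrogen atoms.

The reactant `CC(N)(C#N)[CH2:8][CH2:5][OH:6]` is an open-chain alcohol built on one quaternary carbon, which carries a methyl group, an amino group, a cyano group and the methylene carbon C8. C8 is bonded to C5, also a methylene carbon, and C5 carries the hydroxyl oxygen O6 and two hydrogens, of which H5 is the one that moves. C5-C8 breaks, and the chain is severed between its two methylene carbons. C5-H5 breaks and C8-H5 forms: the hydrogen H5 is bonded to C5 in the reactant and to C8 in the product. At the saddle point C5, C8 and H5 form a three-membered ring, and O6 lies outside it. C5-O6 rises to a double bond. Two molecules result. The fragment `[H]/[C-:5]=[O+:6]\[H]` holds only C5 and O6 with one hydrogen on each, drawn with a formal negative charge on C5 and a formal positive charge on O6. In `CC([CH3:8])(N)C#N`, H5 is the third hydrogen on C8, which gives the quaternary carbon a new methyl group.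

In this class one molecule passes through the saddle point; its barriers here are measured from the minimum at the reactant end of the path, at B3LYP-D3(BJ)/def2-SVP, on that level's own geometries and harmonic frequencies, the gas ideal at 1 atm, 298.15 K. A free energy of activation holds more than the electronic barrier: the changes in zero-point energy and thermal enthalpy, and the entropy change times minus the temperature. This step's barrier goes from 88.7 kcal/mol in electronic energy to 82.7 kcal/mol in free energy: by -6.0 kcal/mol. -1.2 kcal/mol is the entropy term by itself: translation and nearly all rotation of the single molecule carry through to the saddle point unchanged. -4.2 kcal/mol is the median correction over 199 of the class's steps, and -6.1 kcal/mol to -3.2 kcal/mol holds four in five of them; the step told here lies inside that range. With only the electronic barrier of a further step in hand: take off 4.2 kcal/mol, keep 1.9 kcal/mol as margin; at least four of five counted steps lay inside. Tried on this step: 88.7 kcal/mol with 4.2 kcal/mol taken off comes to 84.5 kcal/mol; the calculation gives 82.7 kcal/mol: 1.8 kcal/mol off, inside the margin.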